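What the forecaster could see here was the drawn reaction, `[Br:1][CH2:4]CCC[N:8]([C@@H](CO)c1ccccc1)[C@H](CC=C)c1nc2c(cccc2)cc1>>c12c(nc([C@H]([N+:8]3([CH2:4]CCC3)[C@H](c3ccccc3)CO)CC=C)cc1)cccc2.[Br-:1]`, together with the bonds that change, the level and the medium; what it could not see was any number of the calculation. What happens here is a displacement of bromide by an amine of the same chain, which closes a ring. In the reactant, N8 carries a chain of four carbons whose terminal carbon C4 bears Br1. One of the other two carbons on N8 bears a quinoline ring and an allyl chain; the other bears a phenyl ring and a hydroxymethyl group. N8-C4 forms and C4-Br1 breaks. The product holds a five-membered ring with a positive nitrogen, and bromide stands apart as an anion.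

The forecaster reasoned that N8 would attack C4 from behind the bond to bromine. The forecaster judged that a neutral molecule turning into separating ions in the gas phase would have to support the charge alone. The transition state should then lie late, with much of the charge developed. A primary carbon at C4 should favour the attack. The tether should bend the arrangement of the three reacting atoms, and that bending should add to the cost. The two branched substituents on N8 should raise the price of a quaternary centre, while the alkyl groups and aromatic rings should help to carry the positive charge. The hydroxyl group should offer the departing bromine a weak contact, and that contact should reduce the barrier. The forecaster concluded that C4-Br1 would be stretched well beyond its normal length at the saddle point, and that N8-C4 would be longer than a finished bond yet substantially formed.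

The source of both geometries and energies is a neural network potential named OrbMol v2. For the energies, the measure is gas-phase free energy (low modes treated after Grimme, 1 atm and 298 K), from the starting minimum. This ring closure comes out with a 29.2 kcal/mol barrier. The blind guess of 23.0 kcal/mol for the barrier came out 6.2 kcal/mol too low. The step as drawn carries a 10.8 kcal/mol reaction energy between the minima at either end, where the products remain together as an ion pair. The path was followed from one initial conformer.

The geometries come next. The reactant has C4-Br1 at 1.95 Å at the start of the path. The computed saddle point has C4-Br1 of length 2.54 Å in the transition state. The forecast of 2.58 Å for C4-Br1 turned out 0.04 Å too long. As for the measure of bonding, Wiberg bond orders come from GFN2-xTB. The saddle point shows a bond order of 0.52 for C4-Br1 at the saddle point, beside a bond order of 0.35 for N8-C4. The product has an N8-C4 length of 1.53 Å at the path's end. The saddle point has N8-C4 measuring 2.02 Å in the transition structure. The guess of 2.08 Å for N8-C4 turned out 0.06 Å too long. The potential was trained to match ωB97M-V in def2-TZVPD. The uphill reaction energy belongs to the gas phase. A polar solvent stabilises the ammonium and bromide ions, and there such a ring closure runs downhill.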